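Two bonds have to be made and one broken in `c1cc(C[C:5]#[CH:4])co1.C1CO[BH:6]O1>>c1cc(C/[CH:5]=[CH:4]/[B:6]2OCCO2)co1`: C4-B6 forms, C5-H6 forms, and B6-H6 breaks. The borane is drawn as a five-membered ring of boron, two oxygens and two carbons. The other molecule carries a five-membered ring with one oxygen, joined through a methylene group to the alkyne. As drawn, from left to right, this step is a hydroboration of an alkyne by a free monomeric borane, boron and hydrogen adding to one side over four centres.

A chemist planning this step asks how high its barrier is, yet one saddle point can carry several correct numbers. Which number goes with which choice? How far does the barrier move on the way from bare electronic energy to free energy? And how far does it move when the method changes while the geometries stay put?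

To begin with, unless something else is named, barriers are counted from the separated molecules and given in electronic energy, in the gas phase, at ωB97M-V/def2-TZVP//B3LYP-D3(BJ)/def2-SVP. On that footing the calculation gives a barrier of 31.1 kcal/mol at ωB97M-V/def2-TZVP//B3LYP-D3(BJ)/def2-SVP in the gas phase, in electronic energy, above the separated molecules.

Now we walk through the kinds of energy, one at a time. Zero-point energy comes next, and the same saddle point then has a barrier of 31.2 kcal/mol at ωB97M-V/def2-TZVP//B3LYP-D3(BJ)/def2-SVP in the gas phase, in electronic energy with zero-point energy, above the separated molecules. Enthalpy gives a barrier of 30.6 kcal/mol at ωB97M-V/def2-TZVP//B3LYP-D3(BJ)/def2-SVP in the gas phase, in enthalpy, above the separated molecules. Free energy brings a barrier of 44.2 kcal/mol at ωB97M-V/def2-TZVP//B3LYP-D3(BJ)/def2-SVP in the gas phase, in free energy (harmonic, 1 atm), above the separated molecules. Seen on the level of the geometry, going from electronic energy to free energy (harmonic, 1 atm) at B3LYP-D3(BJ)/def2-SVP in the gas phase raises the barrier, counted from the separated molecules, by 13.1 kcal/mol.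

The soft vibrations are the next choice. The treatment of low modes after Grimme gives each vibration an entropy between that of a harmonic oscillator and that of a free rotor, nearer the rotor the softer the vibration, while zero-point energy and enthalpy stay harmonic. With that treatment the saddle point has a barrier of 44.4 kcal/mol at ωB97M-V/def2-TZVP//B3LYP-D3(BJ)/def2-SVP in the gas phase, in free energy (low modes after Grimme, 1 atm), above the separated molecules.

The standard state is the last choice among the kinds of energy. The harmonic treatment then gives a barrier of 42.3 kcal/mol at ωB97M-V/def2-TZVP//B3LYP-D3(BJ)/def2-SVP in the gas phase, in free energy (harmonic, 1 M), above the separated molecules. The low-mode treatment gives a barrier of 42.5 kcal/mol at ωB97M-V/def2-TZVP//B3LYP-D3(BJ)/def2-SVP in the gas phase, in free energy (low modes after Grimme, 1 M), above the separated molecules.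

Now the method itself, with the kind of energy back at the bare electronic one. Level after level on the same structures (the saddle point and the minima on both sides, from B3LYP-D3(BJ)/def2-SVP), the barrier in electronic energy above the separated molecules in the gas phase reads 28.7 kcal/mol at B3LYP-D3(BJ)/def2-SVP, 30.4 kcal/mol at B3LYP-D3(BJ)/6-31G(d), 31.2 kcal/mol at ωB97X-D/6-311+G(d,p), 31.8 kcal/mol at ωB97X-D/def2-TZVP and 31.1 kcal/mol at ωB97M-V/def2-TZVP. Set against the level of the geometry, going from B3LYP-D3(BJ)/def2-SVP to B3LYP-D3(BJ)/6-31G(d)//B3LYP-D3(BJ)/def2-SVP, in electronic energy in the gas phase, raises the barrier, counted from the separated molecules, by 1.7 kcal/mol. On the same comparison, going from B3LYP-D3(BJ)/def2-SVP to ωB97X-D/6-311+G(d,p)//B3LYP-D3(BJ)/def2-SVP, in electronic energy in the gas phase, raises the barrier, counted from the separated molecules, by 2.5 kcal/mol. Likewise, going from B3LYP-D3(BJ)/def2-SVP to ωB97X-D/def2-TZVP//B3LYP-D3(BJ)/def2-SVP, in electronic energy in the gas phase, raises the barrier, counted from the separated molecules, by 3.1 kcal/mol.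

Where does the step lead? In the product, C4 carries the boron, C5 carries the former H6, and a double bond joins the two carbons. The step ends on a reaction energy of -45.4 kcal/mol at B3LYP-D3(BJ)/def2-SVP in the gas phase, in electronic energy, between the minima at the two ends of the path. It also shows a reaction energy of -43.5 kcal/mol at ωB97M-V/def2-TZVP//B3LYP-D3(BJ)/def2-SVP in the gas phase, in electronic energy, between the minima at the two ends of the path.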